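What barrier does each level of theory give for the step `Fc1ccc([C:1]#[CH:8])cc1.C[BH:4]C>>C[B:4](C)/[CH:8]=[CH:1]/c1ccc(F)cc1`, and by how much does each single-point level stand apart from the level of the geometry?

The step needs three changes of bonds: C8-B4 forms, C1-H4 forms, and B4-H4 breaks. C8 is the terminal carbon of the alkyne, still carrying a hydrogen of its own, and C1 carries the ring with fluorine in the para position. B4 starts with two methyl groups and H4 as its three substituents. C8-C1 is drawn triple in the reactant and double in the product. So boron ends on the terminal carbon and H4 ends on the carbon that bears the ring. The product is drawn with boron and the ring on opposite sides of the double bond, and B4 and H4 stand on the same side of it. As drawn, from left to right, this step is a hydroboration of an alkyne by a free monomeric borane, boron and hydrogen adding to one side over four centres.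

The saddle point and the minima on both sides were optimised at B3LYP-D3(BJ)/def2-SVP in the gas phase, and each other level is a single point on those structures. Three questions are open. How high is the barrier at the level of the optimisation? What do the two single-point levels give? By how much does each of them differ from the level of the optimisation?

Energies are needed from here on. Unless something else is named, an energy here is an electronic energy at B3LYP-D3(BJ)/def2-SVP in the gas phase, and a barrier is counted from the separated molecules. The calculation gives the step a 1.5 kcal/mol barrier in electronic energy above the separated molecules at B3LYP-D3(BJ)/def2-SVP in the gas phase. The barrier has a second starting point as well, the complex of the two partners, and from that complex the step has a 6.2 kcal/mol barrier in electronic energy above the complex of the two partners at B3LYP-D3(BJ)/def2-SVP in the gas phase. Counted from the complex of the two partners the barrier in electronic energy at B3LYP-D3(BJ)/def2-SVP in the gas phase is 4.7 kcal/mol higher than counted from the separated molecules. The depth of the complex is no sharp number here: in a double-zeta basis close partners borrow each other's basis functions, and that lowers both the complex and the transition state by a few kcal/mol against the separated molecules.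

Now the single points on those structures, one level after the other. The first of them delivers a 3.5 kcal/mol barrier in electronic energy above the separated molecules at M06-2X/def2-TZVP//B3LYP-D3(BJ)/def2-SVP in the gas phase. The second delivers a 3.8 kcal/mol barrier in electronic energy above the separated molecules at ωB97X-D/6-311+G(d,p)//B3LYP-D3(BJ)/def2-SVP in the gas phase.

Now the reaction energies, taken in the same order of levels, with the level of the optimisation at the head. The step as drawn comes out with a reaction energy in electronic energy between the separate, relaxed molecules of the two sides at B3LYP-D3(BJ)/def2-SVP in the gas phase that comes to -55.8 kcal/mol. The first single point brings a reaction energy in electronic energy between the separate, relaxed molecules of the two sides at M06-2X/def2-TZVP//B3LYP-D3(BJ)/def2-SVP in the gas phase that comes to -49.9 kcal/mol. The second single point brings a reaction energy in electronic energy between the separate, relaxed molecules of the two sides at ωB97X-D/6-311+G(d,p)//B3LYP-D3(BJ)/def2-SVP in the gas phase that comes to -53.3 kcal/mol.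

The last question is the size of each shift against the level of the optimisation, again one single-point level after the other. In electronic energy in the gas phase, the change from B3LYP-D3(BJ)/def2-SVP to M06-2X/def2-TZVP//B3LYP-D3(BJ)/def2-SVP raises the barrier, counted from the separated molecules, by 2.0 kcal/mol. In electronic energy in the gas phase, the change from B3LYP-D3(BJ)/def2-SVP to ωB97X-D/6-311+G(d,p)//B3LYP-D3(BJ)/def2-SVP raises the barrier, counted from the separated molecules, by 2.3 kcal/mol.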